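Start with the groups around the reacting atoms in `C/[N:4]=[C:9](\C1CCC1)[C:7](C)=[N+:3]=[N-:2]>>C[n:4]1[c:9](C2CCC2)[c:7](C)[n:3][n:2]1`. As drawn, from left to right, this step is a ring closure of an alpha-diazoimine to a 1,2,3-triazole.

Take the reactant along its chain, and keep your eye on the labels. At one end you have N4, which carries a methyl group and is joined by a double bond to C9. What does C9 carry? A cyclobutyl group, and a single bond to C7. C7 has a methyl group of its own and a double bond to N3, and N3 is joined by a double bond to N2. Those two nitrogens are the diazo group: N3 bears the formal positive charge and N2 the formal negative charge. What sits on N2? Nothing beyond N3; it is the terminal atom. So you are looking at one open chain of five atoms, N4, C9, C7, N3 and N2, with a nitrogen at each end.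

Which bond has to form? N4-N2 forms, and this new bond joins the two ends of the chain. What happens to the bonds between them? N4-C9 and C7-N3 drop to single bonds, and C9-C7 gains double-bond character.

And what is new in the product, `C[c:7]1[n:3][n:2][n:4](C)[c:9]1C1CCC1`? It has a five-membered ring of two carbons and three adjacent nitrogens, and the formal charges are gone. N4 keeps its methyl group and is now bonded to both N2 and C9. The cyclobutyl group stays on C9 and the methyl group on C7, both now on ring carbons.

Both barriers are electronic energies in the gas phase, counted from the reactant at its lowest located minimum, on geometries from B3LYP-D3(BJ)/def2-SVP. The barrier of this step: 8.2 kcal/mol at B3LYP/def2-SVP; 8.5 kcal/mol at B3LYP-D3(BJ)/def2-SVP; the move, +0.3 kcal/mol. For that change the class's median is -0.6 kcal/mol over 64 steps computed alike; eight of ten lie between -1.0 kcal/mol and +0.2 kcal/mol; this step lies over the upper end of that span. In eight of ten or more of these steps the class's median, added to the barrier at B3LYP/def2-SVP, gave the barrier at B3LYP-D3(BJ)/def2-SVP to within 0.8 kcal/mol: on a next step of the class computed alike allow for that much. On this step itself 8.2 kcal/mol with the median added gives 7.6 kcal/mol, 0.9 kcal/mol from the 8.5 kcal/mol at B3LYP-D3(BJ)/def2-SVP: outside that allowance.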